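Let us begin with what the forecaster could see, and what it could not. It had the structures and the list of bonds that change, and it had no number from any calculation. You get the same drawing: `CC[C:9]1=[CH:6][CH:1]=[CH:5][C@@H:2]1[B:7](OC)OC>>CC[C@@:9]1([B:7](OC)OC)[CH:6]=[CH:1][CH:5]=[CH:2]1`. What can you read off it? There is a five-membered ring. C9 bears the ethyl group, and the saturated ring carbon C2 bears boron with its two methoxy groups. B7-C9 forms and B7-C2 breaks. In the drawing, C9-C6 and C1-C5 drop to single bonds, while C2-C5 and C6-C1 rise to double bonds. As drawn, from left to right, this step is a [1,5]-sigmatropic shift of a boryl group around a cyclopentadiene ring.

What would somebody with only this drawing conclude? The forecaster pictured a bridged arrangement with boron bonded in part to both C2 and C9. It reasoned that the empty p orbital on boron could accept electron density from the diene and would ease the shift. The two methoxy groups should donate into that orbital and blunt this help. The forecaster judged the barrier from those two effects. C9 would carry both the ethyl group and the boryl group in the product, and the remaining diene would lose the alkyl substituent that stabilised it. The forecaster concluded that the step should be mildly uphill with a transition state near the midpoint. The forecaster assumed that both partial bonds would be stretched past a normal carbon-boron single bond, with B7-C2 a little longer than B7-C9.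

Now turn to the calculation. The transition state has a single imaginary frequency of 408i cm-1, and the path runs in one stage.

How high is the climb? One convention comes before any energy: unless the sentence names something else, read every energy as electronic energy at B3LYP-D3(BJ)/def2-TZVP on geometries from B3LYP-D3(BJ)/def2-SVP in the gas phase and every barrier as measured from the minimum at the reactant end of the path. The calculation gives a barrier that comes to 19.4 kcal/mol in electronic energy above the minimum at the reactant end of the path at B3LYP-D3(BJ)/def2-TZVP//B3LYP-D3(BJ)/def2-SVP in the gas phase. The blind forecast of 16.0 kcal/mol for the barrier in electronic energy above the minimum at the reactant end of the path at B3LYP-D3(BJ)/def2-TZVP//B3LYP-D3(BJ)/def2-SVP in the gas phase came out 3.4 kcal/mol too low. The whole step carries a reaction energy of 5.2 kcal/mol in electronic energy between the minima at the two ends of the path at B3LYP-D3(BJ)/def2-TZVP//B3LYP-D3(BJ)/def2-SVP in the gas phase.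

What about the two bonds to boron? You start from B7-C2 measuring 1.60 Å at the reactant end of the path. The optimised structure then has B7-C2 measuring 1.82 Å at the transition state. The forecast of 2.08 Å for B7-C2 came out 0.26 Å too long. On the other side of boron, the product offers B7-C9 measuring 1.61 Å at the product end of the path. The computed saddle point has B7-C9 measuring 1.82 Å at the transition state. The forecast of 2.05 Å for B7-C9 came out 0.23 Å too long. B7-C9 at the transition state, 1.82 Å, and B7-C2, 1.82 Å, are about the same.

How far have the bonds come? You need one definition here: by bond order is meant the Wiberg bond order in the IAO basis, by charge the IAO charge, at B3LYP-D3(BJ)/def2-SVP. Boron carries a bond order of 0.48 for B7-C9 at the transition state and a bond order of 0.49 for B7-C2. In the ring, the calculation finds a bond order of 1.31 for C2-C5 and a bond order of 1.46 for C6-C1. Two further ring bonds stand at a bond order of 1.28 for C9-C6 and a bond order of 1.44 for C1-C5.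

And the charges? Boron has B7 with a charge of 0.50 e at the reactant end of the path, then B7 with a charge of 0.49 e at the transition state. The carbon that boron leaves has C2 with a charge of -0.27 e at the reactant end of the path, then C2 with a charge of -0.21 e at the transition state. The ethyl-bearing carbon has C9 with a charge of 0.03 e at the reactant end of the path, then C9 with a charge of -0.06 e at the transition state.

Now put progress into figures. B7-C9 stands at 53% of its change in bond order, and B7-C2 stands at 47% of its change in bond order. The two forming and breaking bonds have made 50% of their change in bond order on average. Look also at the motion across the barrier. Of the stretching of the two forming and breaking bonds in the imaginary mode, B7-C9 makes up 51%, and of the stretching of the two forming and breaking bonds in the imaginary mode, B7-C2 makes up 49%. As to the position of the saddle point on the path, the blind forecast that the transition state would be central holds: the saddle point is central.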